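`C/[CH:4]=[CH:2]/[CH:7]=[CH2:1].O=C[CH:8]=[CH2:5]`

Student: I keep seeing one barrier quoted for this cycloaddition, but how high is it once the level of theory is changed?

Tutor: Start with the bonds, and let the energies wait. C1-C5 forms and C4-C8 forms; these are the two new bonds that join the diene `C/[CH:4]=[CH:2]/[CH:7]=[CH2:1]` to its partner `O=C[CH:8]=[CH2:5]`. Inside the diene, C1-C7 drops to a single bond and C2-C4 drops to a single bond, while C7-C2 rises to a double bond. In the partner, C5-C8 drops to a single bond. C4 carries the methyl group and C8 carries the aldehyde group, so in the product `C[C@@H:4]1[CH:2]=[CH:7][CH2:1][CH2:5][C@@H:8]1C=O` these two groups stand on neighbouring ring carbons. At the saddle point the reacting atoms form a ring of six atoms, the diene is s-cis, and the approach is endo.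

The saddle point and the minima on both sides were optimised at B3LYP-D3(BJ)/def2-SVP in the gas phase. Every other level named below is a single point on those same structures. That leaves us with questions. What does each level give for the barrier? What does each give for the reaction energy? Which way, and by how much, does each level shift the barrier against the geometry's own level?

A word on conventions before any energy appears: barriers are counted from the separated molecules; unless something else is named they are given in electronic energy, in the gas phase, at B3LYP-D3(BJ)/def2-SVP.

Now the barriers, one level at a time: the barrier in electronic energy above the separated molecules in the gas phase, always with the saddle point and the minima on both sides as optimised at B3LYP-D3(BJ)/def2-SVP, comes to 8.9 kcal/mol at B3LYP-D3(BJ)/def2-SVP, 12.9 kcal/mol at B3LYP-D3(BJ)/def2-TZVP, 14.9 kcal/mol at M06-2X/def2-TZVP, 7.0 kcal/mol at PBE0-D3(BJ)/def2-SVP and 16.5 kcal/mol at ωB97X-D/def2-TZVP.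

The reaction energies deserve a paragraph of their own. With the geometry's own level, the cycloaddition has a reaction energy in electronic energy between the separate, relaxed molecules of the two sides at B3LYP-D3(BJ)/def2-SVP in the gas phase that comes to -41.4 kcal/mol. Keeping the name and changing the basis set, we obtain a reaction energy in electronic energy between the separate, relaxed molecules of the two sides at B3LYP-D3(BJ)/def2-TZVP//B3LYP-D3(BJ)/def2-SVP in the gas phase that comes to -33.5 kcal/mol. Next in the list stands a reaction energy in electronic energy between the separate, relaxed molecules of the two sides at M06-2X/def2-TZVP//B3LYP-D3(BJ)/def2-SVP in the gas phase that comes to -41.1 kcal/mol. Then comes a reaction energy in electronic energy between the separate, relaxed molecules of the two sides at PBE0-D3(BJ)/def2-SVP//B3LYP-D3(BJ)/def2-SVP in the gas phase that comes to -51.7 kcal/mol. The remaining single points yield a reaction energy in electronic energy between the separate, relaxed molecules of the two sides at ωB97X-D/def2-TZVP//B3LYP-D3(BJ)/def2-SVP in the gas phase that comes to -42.2 kcal/mol.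

Finally the shifts of the barrier, in the same order of levels. To begin, set against B3LYP-D3(BJ)/def2-SVP, B3LYP-D3(BJ)/def2-TZVP//B3LYP-D3(BJ)/def2-SVP raises the barrier, counted from the separated molecules, by 4.0 kcal/mol, both in electronic energy in the gas phase. Next, set against B3LYP-D3(BJ)/def2-SVP, M06-2X/def2-TZVP//B3LYP-D3(BJ)/def2-SVP raises the barrier, counted from the separated molecules, by 5.9 kcal/mol, both in electronic energy in the gas phase. Then, set against B3LYP-D3(BJ)/def2-SVP, PBE0-D3(BJ)/def2-SVP//B3LYP-D3(BJ)/def2-SVP lowers the barrier, counted from the separated molecules, by 1.9 kcal/mol, both in electronic energy in the gas phase. To close the list, set against B3LYP-D3(BJ)/def2-SVP, ωB97X-D/def2-TZVP//B3LYP-D3(BJ)/def2-SVP raises the barrier, counted from the separated molecules, by 7.5 kcal/mol, both in electronic energy in the gas phase.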